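`CC1(C)Oc2ncnc(N)c2N=C1c1cc[c:5]([C@H:2]2[CH2:1][CH2:4][C@H:7]([OH:6])[CH2:3][CH2:8]2)cc1`

Rings first: a pyrimidine ring with an amino group is fused to an oxazine ring, and the saturated carbon of that oxazine ring holds a pair of methyl groups. The imine carbon of the oxazine ring holds a benzene ring by a single bond, and the far end of that benzene ring, C5, is bonded to C2 of a cyclohexane ring.

`CC1(C)Oc2ncnc(N)c2N=C1c1cc[c:5]([C@H:2]2[CH2:1][CH2:4][C@H:7]([OH:6])[CH2:3][CH2:8]2)cc1`

The moving part is the cyclohexane ring, C2-C1-C4-C7-C3-C8. Tracing it in my notes: C2 holds the aryl group through C2-C5, and C7, directly across the ring, holds the hydroxyl group through C7-O6. C1 and C4 form one side of the ring, and C8 and C3 form the other. No bond forms or breaks, and start and end are drawn alike. The motion is a cyclohexane ring leaving its chair. Now for where the numbers come from. Behind energies and geometries stands OrbMol v2, a neural network potential.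

The forecaster read the ring as a cyclohexane substituted at opposite ends, with both groups starting equatorial, and reasoned that the chair had no axial crowding to release. Leaving it was therefore taken to cost about what it costs the parent ring, with nothing to offset the strain. The path was pictured running through a half-chair-like region, with several ring bonds eclipsed and the ring angles strained. The forecaster judged that the groups could not touch each other across the ring, that the aryl ring could rotate about C2-C5 to avoid the hydrogens on C1 and C8, and that the hydroxyl hydrogen could turn freely, leaving only a little extra crowding as the substituted carbons flattened. A suitable twist seemed to keep both groups roughly pseudo-equatorial, which placed the end point near the parent's gap, with leftover torsional strain and flagpole-type contacts. O6 looked too far from the aromatic system to form an internal hydrogen bond, and the distant fused part was treated as a spectator.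

Now the calculation. The ring starts as a chair and finishes as a twist-boat. The step stops short of the opposite chair, which was not computed. In the chair, C5 on C2 is equatorial and O6 on C7 is equatorial. The total pucker of the ring moves from 0.57 Å through 0.59 Å at the saddle to 0.77 Å. The potential mimics ωB97M-V in def2-TZVPD. Every figure from here on sits on that footing. Numbers mean gas-phase electronic energy, counted from the starting minimum. The path crosses an 11.6 kcal/mol barrier. The path started from one starting conformer. Verdict on the first call: for the barrier the forecast stood at 10.8 kcal/mol, 0.8 kcal/mol too low. The end lies 6.9 kcal/mol above the start. The tally for this step also gives 4.7 kcal/mol for the reverse step. The guess for end minus start, 5.9 kcal/mol, was 1.0 kcal/mol too low.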